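`[CH:1]#[N+:4][CH2-:6].Clc1cccc(C[C:2]#[CH:5])c1`

The bonds to look for, C1-C5 and C6-C2 as new ones and none as lost outright, stand in the reaction as drawn: `[CH:1]#[N+:4][CH2-:6].Clc1cccc(C[C:2]#[CH:5])c1>>Clc1cccc(C[C:2]2=[CH:5][CH:1]=[N:4][CH2:6]2)c1`.

The step drawn here, read from left to right, is a 1,3-dipolar cycloaddition of a nitrile ylide to an alkyne.

The ylide `[CH:1]#[N+:4][CH2-:6]` is a short open chain of three heavy atoms. C1 carries one hydrogen and a triple bond to N4, and N4 bears the positive charge. C6 is a methylene carbon on N4 and bears the negative charge. The alkyne `[CH:5]#[C:2]Cc1cccc(Cl)c1` has its triple bond between C5 and C2. C5 is the terminal carbon and holds a hydrogen. C2 holds a methylene link to a benzene ring, and that ring has a chlorine meta to the link. The product `Clc1cccc(C[C:2]2=[CH:5][CH:1]=[N:4][CH2:6]2)c1` is one neutral molecule built on a five-membered ring with one nitrogen in it, and the formal charges of the ylide are gone. In that ring, C1-C5 joins the hydrogen-bearing end of the ylide to the terminal carbon of the alkyne, and C6-C2 joins the methylene end of the ylide to the alkyne carbon that holds the side chain. C5-C2 is triple in the alkyne and double in the product. The carbon-nitrogen triple bond of the ylide is drawn as a double bond in the ring.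

Energies, geometries and harmonic frequencies alike come from B3LYP-D3(BJ)/def2-SVP, gas phase; both reaction energies are differences between the separate, relaxed molecules of the two sides, product side less reactant side; throughout this class two molecules become one; each species counts as an ideal gas at 1 atm, 298.15 K. For this step the calculation gives a reaction energy of -93.3 kcal/mol in electronic energy and of -74.5 kcal/mol in free energy: its correction is +18.8 kcal/mol. Two molecules end as one, so free motion has turned into vibration: the entropy term alone comes to +14.0 kcal/mol; the remaining +4.8 kcal/mol of the correction comes from zero-point energy and thermal enthalpy. Taking every class together, over 22,021 computed steps in which two molecules become one, none larger than 28 non-hydrogen atoms, the median of the corrections is +18.1 kcal/mol and four in five fall between +16.1 kcal/mol and +19.7 kcal/mol; where no class is known, add 18.1 kcal/mol to the electronic reaction energy and keep a margin of 2.0 kcal/mol. The margin is too narrow for some kinds of joining, though, whose correction is only about 15 kcal/mol. Narrowed to this class (296 counted steps) the median correction is +19.5 kcal/mol and four in five fall between +18.7 kcal/mol and +20.5 kcal/mol; this step lies inside that range. The class's rule gives a further step's reaction energy in free energy as its electronic reaction energy plus 19.5 kcal/mol, give or take 1.0 kcal/mol, that range's farthest reach from its median; the two margins come from how far the corrections scatter; the error of the level itself is in neither. For this step the coarser estimate is -75.2 kcal/mol, the computed value -74.5 kcal/mol: 0.7 kcal/mol away, inside the coarser rule's margin of 2.0 kcal/mol. By the class's median, -93.3 kcal/mol plus 19.5 kcal/mol, the estimate for this step is -73.8 kcal/mol: a gap of 0.7 kcal/mol to the computed -74.5 kcal/mol, inside the class's margin of 1.0 kcal/mol; of the two rules neither lands nearer.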